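`CC(=O)/[CH:9]=[CH:8]/[CH:1]=[CH2:4].c1cc(C[CH:5]=[O:7])co1`

Starting from the drawing: an acetyl group sits on C9, one end of the chain C9, C8, C1, C4 in `CC(=O)/[CH:9]=[CH:8]/[CH:1]=[CH2:4]`, and the other end, C4, is a methylene end. In `c1cc(C[CH:5]=[O:7])co1` the aldehyde carbon C5 carries a furylmethyl group, with a methylene between C5 and the furan ring. The full step as drawn is `CC(=O)/[CH:9]=[CH:8]/[CH:1]=[CH2:4].c1cc(C[CH:5]=[O:7])co1>>CC(=O)[C@@H:9]1[CH:8]=[CH:1][CH2:4][C@H:5](Cc2ccoc2)[O:7]1`. C4-C5 forms and C9-O7 forms. C4-C1 drops to a single bond, C8-C9 drops to a single bond, C5-O7 drops to a single bond, and C1-C8 rises to a double bond. The product has a six-membered ring containing O7.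

The step drawn here, read from left to right, is a hetero-Diels-Alder reaction of a diene with a heterodienophile.

The transition state is endo, with the acetyl carbonyl group s-cis to the C8-C9 double bond, and its reacting atoms form a ring of six.

The forecaster reasoned that the acetyl group would draw electron density from the diene. The forecaster thought that the aldehyde carbon was electron poor as well, and it reasoned that neither partner would supply an electron-rich component. The climb was expected to stand above that of a simple carbon diene with an activated olefin. The forecaster judged that the two new sigma bonds would more than pay for the lost pi bonds. The forecaster reasoned that the strong carbon-oxygen pi bond and the lost conjugation between diene and acetyl group would keep the energy release below that of an all-carbon cycloaddition.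

Now for energies. The setting, unless another is named: electronic energy, ωB97M-V/def2-TZVP//B3LYP-D3(BJ)/def2-SVP, the gas phase, with a barrier measured from the separated molecules. On this footing the calculation finds a barrier that comes to 23.7 kcal/mol in electronic energy above the separated molecules at ωB97M-V/def2-TZVP//B3LYP-D3(BJ)/def2-SVP in the gas phase. The blind forecast of 30.0 kcal/mol for the barrier in electronic energy above the separated molecules at ωB97M-V/def2-TZVP//B3LYP-D3(BJ)/def2-SVP in the gas phase turned out 6.3 kcal/mol too high.

Next question: where does the count start? Moving the zero gives a barrier that comes to 28.8 kcal/mol in electronic energy above the complex of the two partners at ωB97M-V/def2-TZVP//B3LYP-D3(BJ)/def2-SVP in the gas phase. The distance between the two zeros can also be read on the level used for the geometries. Counted from the complex of the two partners the barrier in electronic energy at B3LYP-D3(BJ)/def2-SVP in the gas phase is 7.1 kcal/mol higher than counted from the separated molecules. One caution: in a basis of this size each partner borrows the other's basis functions once the two are close, which lowers the complex and the transition state by a few kcal/mol against the separated molecules (basis-set superposition).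

Now the level of theory, with the structures held fixed. Level after level on the same structures (the saddle point and the minima on both sides, from B3LYP-D3(BJ)/def2-SVP), the barrier in electronic energy above the separated molecules in the gas phase reads 17.3 kcal/mol at B3LYP-D3(BJ)/def2-SVP, 28.6 kcal/mol at B3LYP/6-31G(d), 22.2 kcal/mol at B3LYP-D3(BJ)/def2-TZVP, 19.9 kcal/mol at M06-2X/6-31G(d) and 23.7 kcal/mol at ωB97M-V/def2-TZVP. Taking the shifts one at a time, in electronic energy in the gas phase, the change from B3LYP-D3(BJ)/def2-SVP to B3LYP-D3(BJ)/def2-TZVP//B3LYP-D3(BJ)/def2-SVP raises the barrier, counted from the separated molecules, by 4.9 kcal/mol. Next, in electronic energy in the gas phase, the change from B3LYP-D3(BJ)/def2-SVP to M06-2X/6-31G(d)//B3LYP-D3(BJ)/def2-SVP raises the barrier, counted from the separated molecules, by 2.6 kcal/mol. And for the remaining level, in electronic energy in the gas phase, the change from B3LYP-D3(BJ)/def2-SVP to B3LYP/6-31G(d)//B3LYP-D3(BJ)/def2-SVP raises the barrier, counted from the separated molecules, by 11.3 kcal/mol.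

Last comes where the step leads. The step has a reaction energy that comes to -13.3 kcal/mol in electronic energy between the minima at the two ends of the path at B3LYP-D3(BJ)/def2-SVP in the gas phase. It also has a reaction energy that comes to -16.1 kcal/mol in electronic energy between the minima at the two ends of the path at ωB97M-V/def2-TZVP//B3LYP-D3(BJ)/def2-SVP in the gas phase. Finally it shows a reaction energy that comes to -27.5 kcal/mol in electronic energy between the separate, relaxed molecules of the two sides at ωB97M-V/def2-TZVP//B3LYP-D3(BJ)/def2-SVP in the gas phase. The blind forecast of -17.0 kcal/mol for the reaction energy in electronic energy between the separate, relaxed molecules of the two sides at ωB97M-V/def2-TZVP//B3LYP-D3(BJ)/def2-SVP in the gas phase turned out 10.5 kcal/mol too high.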